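`CC(C)(C)[N+:3](=[CH2:1])[O-:6].CO[C:8]#[C:4]C`

A student asks: how far does the barrier of this nitrone ring closure move when the methoxy group on C8 of the alkyne is replaced by a trifluoromethyl group?

Look at what the drawings show. The methoxy member is `CC(C)(C)[N+:3](=[CH2:1])[O-:6].CO[C:8]#[C:4]C>>CO[C:8]1=[C:4](C)[CH2:1][N:3](C(C)(C)C)[O:6]1`, and the trifluoromethyl member is `CC(C)(C)[N+:3](=[CH2:1])[O-:6].C[C:4]#[C:8]C(F)(F)F>>CC(C)(C)[N:3]1[CH2:1][C:4](C)=[C:8](C(F)(F)F)[O:6]1`. Both start from the same nitrone, `[CH2:1]=[N+:3]([O-:6])C(C)(C)C`, with a tert-butyl group on N3, a bare methylene end at C1 and O6 at the other end. In both alkynes C4 bears a methyl group. The varied group stands on C8, an atom that gains a bond to O6. Two bonds form, C1-C4 and O6-C8, and the product holds a ring of five atoms. C1-N3 drops to a single bond, and C4-C8 drops from a triple to a double bond.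

The forecaster saw only such structures. It reasoned that the nitrone would pair best with an alkyne whose empty orbital lay low. The trifluoromethyl group was thought to pull density out of the triple bond and make both alkyne carbons willing to accept electrons. The methoxy group was thought to push lone-pair density into the triple bond and give a poorer match. The forecaster argued that O6 would meet repulsion at C8 in the methoxy member, which is probably mistaken, since a methoxy group enriches the far carbon, C4, and leaves C8 electron-poor. The forecaster judged that O6 would approach a depleted C8 in the trifluoromethyl member, which is probably also mistaken, since that group tends to deplete C4 rather than C8. The forecaster expected the trifluoromethyl member to have the lower barrier, and it guessed a size for the gap as well.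

Before any energy, a convention: unless something else is named, barriers are counted from the separated molecules and given in electronic energy, in the gas phase, at ωB97M-V/def2-TZVP//B3LYP-D3(BJ)/def2-SVP. The blind forecast that the trifluoromethyl member would have the lower barrier holds: the barrier in electronic energy above the separated molecules at ωB97M-V/def2-TZVP//B3LYP-D3(BJ)/def2-SVP in the gas phase for the methoxy member, 12.8 kcal/mol, is higher than that for the trifluoromethyl member, 11.4 kcal/mol. As for the size of the gap, the blind forecast of 3.0 kcal/mol for the gap by which the trifluoromethyl member would lie below the other, both barriers taken in electronic energy above the separated molecules at ωB97M-V/def2-TZVP//B3LYP-D3(BJ)/def2-SVP in the gas phase, came out 1.6 kcal/mol too large, which counts as a hit. As a plain difference, as computed, the barrier in electronic energy above the separated molecules at ωB97M-V/def2-TZVP//B3LYP-D3(BJ)/def2-SVP in the gas phase of the methoxy member lies 1.4 kcal/mol above that of the trifluoromethyl member.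

Now the transition states. By bond order is meant the Wiberg bond order in the IAO basis, by charge the IAO charge, at B3LYP-D3(BJ)/def2-SVP. The bond to ask about is O6-C8, the one that reaches the atom carrying the varied group. In the optimised structures, O6-C8 at the transition state of the methoxy member, 2.22 Å, is longer than that bond at the transition state of the trifluoromethyl member, 2.08 Å. The two members are about the same in the C1-C4 distance and the charge on C1, all at the transition state. The transition state is early in both members, and at the transition state of the trifluoromethyl member, C1-C4 and O6-C8 are about equally far along.

For the step as a whole, the calculation finds that the reaction energy in electronic energy between the separate, relaxed molecules of the two sides at ωB97M-V/def2-TZVP//B3LYP-D3(BJ)/def2-SVP in the gas phase for the methoxy member, -58.5 kcal/mol, is lower than that for the trifluoromethyl member, -49.8 kcal/mol.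

Back at the reacting atoms, among the computed charges, the charge on C8 at the transition state of the trifluoromethyl member, -0.08 e, is more negative than that at the transition state of the methoxy member, 0.17 e. By these charges, the forecaster's expectation of a depleted C8 in the trifluoromethyl member does not hold. Across the forming bond, the charge on O6 at the transition state of the methoxy member, -0.49 e, is more negative than that at the transition state of the trifluoromethyl member, -0.41 e. At the methyl-bearing carbon, the charge on C4 at the transition state of the methoxy member, -0.17 e, is more negative than that at the transition state of the trifluoromethyl member, -0.04 e.

How does the charge on C4 go along with the barrier here?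

In this pair the lower barrier in electronic energy above the separated molecules at ωB97M-V/def2-TZVP//B3LYP-D3(BJ)/def2-SVP in the gas phase goes with the less negative charge on C4 at the transition state.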